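`C[N+:2](=[CH2:7])[N-:3]C(=O)C(F)(F)F.Cl[C:8]#[CH:5]`

The forecaster reasoned on seeing the structures that the trifluoroacetyl group on N3 would spread out the negative charge of the dipole and lower its highest occupied orbital. The forecaster concluded that this dipole would be a sluggish, electron-poor reactant.

As drawn, from left to right, this step is a 1,3-dipolar cycloaddition of an azomethine imine to an alkyne. Partner A is `[CH2:7]=[N+:2](C)[N-:3]C(=O)C(F)(F)F`, which bears N2, N3 and C7, and partner B is `[CH:5]#[C:8]Cl`, which bears C5 and C8. In partner A, the methylene carbon C7 is double-bonded to N2, which carries a methyl group and the formal positive charge. N2 is joined to N3, which carries the formal negative charge and the trifluoroacetyl group. In partner B, a triple bond links C5, which bears hydrogen, to C8, which bears chlorine. C7-C5 and N3-C8 form. C7-N2 drops to a single bond, and C5-C8 stands as a double bond in the drawn product. The product is a five-membered ring with two adjacent nitrogen atoms.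

The forecaster thought that the chlorine on partner B would withdraw electrons inductively while also donating them, and that the alkyne would be at best weakly polarized. The larger occupied-orbital coefficient was thought to lie on C5. The forecaster judged that the pairing would be neither strongly normal nor strongly inverse in electron demand. The forecaster expected a barrier above those of very reactive pairs of dipole and dipolarophile, and the barrier should still lie in the normal range for a concerted addition to a linear alkyne.

The forecaster argued that C7-C5 should be the more advanced of the two new bonds, because C7 would be the softer and more accessible terminus and C5 would carry the larger orbital lobe. The forecaster reasoned that N3-C8 should lag, because the acyl group would tie up the nitrogen lone pair and the chlorine would disfavour early attack at C8. A moderately asynchronous saddle point should result, with a clear gap between the two forming lengths. The forecaster concluded that a reasonably exothermic reaction with both forming bonds still long and its pi bonds partly reorganized would have a central transition state.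

The energies come next. Unless something else is named, an energy here is an electronic energy at ωB97M-V/def2-TZVP on geometries from B3LYP-D3(BJ)/def2-SVP in the gas phase, and a barrier is counted from the separated molecules. Between the two ends of the step, the calculation places a -61.0 kcal/mol reaction energy in electronic energy between the separate, relaxed molecules of the two sides at ωB97M-V/def2-TZVP//B3LYP-D3(BJ)/def2-SVP in the gas phase. The barrier can be taken apart into what each partner pays in distortion and what the two receive from their contact. The 12.2 kcal/mol of electronic energy to distort partner A, the 10.9 kcal/mol of electronic energy to distort partner B and the electronic interaction energy of -15.6 kcal/mol between them add up to the barrier of 7.5 kcal/mol in electronic energy above the separated molecules at B3LYP-D3(BJ)/def2-SVP in the gas phase. The electronic distortion energy of partner B at B3LYP-D3(BJ)/def2-SVP in the gas phase, 10.9 kcal/mol, is smaller than that of partner A, 12.2 kcal/mol. Going from the gas phase to a conductor-like polarizable continuum model of acetonitrile at B3LYP-D3(BJ)/def2-SVP, in electronic energy, raises the barrier, counted from the separated molecules, by 2.1 kcal/mol. Going from the gas phase to the SMD (solvation model based on density) continuum model of acetonitrile at B3LYP-D3(BJ)/def2-SVP, in electronic energy, moves the barrier, counted from the separated molecules, by 0.9 kcal/mol, which counts as about the same. Several functionals and basis sets can also be applied to the same structures. With the saddle point and the minima on both sides kept as optimised at B3LYP-D3(BJ)/def2-SVP, the barrier in electronic energy above the separated molecules in the gas phase comes to 7.5 kcal/mol at B3LYP-D3(BJ)/def2-SVP, 10.8 kcal/mol at B3LYP-D3(BJ)/def2-TZVP, 10.0 kcal/mol at M06-2X/6-31G(d), 9.4 kcal/mol at PBE0-D3(BJ)/def2-TZVP and 12.7 kcal/mol at ωB97M-V/def2-TZVP. The blind forecast of 18.0 kcal/mol for the barrier in electronic energy above the separated molecules at ωB97M-V/def2-TZVP//B3LYP-D3(BJ)/def2-SVP in the gas phase lies 5.3 kcal/mol over the calculated value.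

The geometry of the saddle point is the next question. Between the two carbon ends, the optimised structure has C7-C5 at 2.12 Å at the transition state. The forecast of 2.20 Å for C7-C5 is 0.08 Å longer than the calculated value and counts as a hit. Between the nitrogen end and the chlorine-bearing carbon, the calculation finds N3-C8 at 2.57 Å. The forecast of 2.45 Å for N3-C8 is 0.12 Å shorter than the calculated value and counts as a hit. The finished ring has C7-C5 at 1.51 Å at the product end of the path and N3-C8 at 1.42 Å.

The bonding at the saddle point remains. By bond order is meant the Wiberg bond order in the IAO basis, by charge the IAO charge, at B3LYP-D3(BJ)/def2-SVP. How far has each bond come? The two new contacts carry a bond order of 0.36 for C7-C5 at the transition state and a bond order of 0.16 for N3-C8. The two bonds that start as multiple bonds carry a bond order of 1.40 for C7-N2 and a bond order of 2.47 for C5-C8. On the scale of bond order, C7-C5 stands at 35% of its change in bond order, and N3-C8 stands at 15% of its change in bond order. The two forming bonds have made 25% of their change in bond order on average, with a synchronicity of 0.59 at the transition state. The blind forecast that the transition state would be central does not hold: this is an early transition state.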